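The cyclopropyl member is drawn as `CC(C)/[CH:2]=[S+:6]/[O-:3].C1CC1[CH:8]=[CH2:9]>>CC(C)[C@H:2]1[S:6][O:3][C@H:8](C2CC2)[CH2:9]1`, and the methylcarbamoyl member as `CC(C)/[CH:2]=[S+:6]/[O-:3].CNC(=O)[CH:8]=[CH2:9]>>CNC(=O)[C@@H:8]1[O:3][S:6][C@@H:2](C(C)C)[CH2:9]1`.

As drawn, from left to right, either reaction is a 1,3-dipolar cycloaddition of a sulfine (a thiocarbonyl oxide) to an alkene.

The single change between the two structures is the group on C8: a three-membered carbocycle in the cyclopropyl member, and in the methylcarbamoyl member an amide group whose carbonyl carbon is bonded to C8 and whose nitrogen carries one methyl group and one hydrogen. C8 is itself a reacting atom, the alkene carbon that bonds to O3, and the changed group stands directly on it. The other alkene carbon, C9, is an unsubstituted methylene end. The sulfine is identical in the two reactions: C2 carries an isopropyl group and one hydrogen and is doubly bonded to S6, which bears a formal positive charge, while O3 bears a formal negative charge. The three atoms C2, S6 and O3 form the dipole. In the one drawn step, two new bonds form in each reaction, C2-C9 and O3-C8. No bond breaks as drawn. C2-S6 drops to a single bond, and C9-C8 drops to a single bond. Each product is a saturated five-membered ring running through S6, O3, C8, C9 and C2, with the isopropyl group on C2 and the changed group on C8.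

No lower barrier is named where the two lie within 1.0 kcal/mol; every barrier below is computed at B3LYP-D3(BJ)/def2-SVP in the gas phase; no structure is optimised anew for the other kind of energy: geometries and harmonic frequencies are those of B3LYP-D3(BJ)/def2-SVP; the two barriers have one kind of zero: the separated molecules; the free energies are for 298.15 K, each molecule taken as an ideal gas at 1 atm; two freely moving molecules have become one body at the saddle point, which trades translation and rotation for vibration, and the free energy counts this trade where the electronic energy does not.

In electronic energy one finds a barrier of 7.7 kcal/mol for the cyclopropyl member and of 3.1 kcal/mol for the methylcarbamoyl member: the two lie 4.6 kcal/mol apart, and the methylcarbamoyl member has the lower barrier.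

In free energy the barrier is 21.8 kcal/mol for the cyclopropyl member and 17.7 kcal/mol for the methylcarbamoyl member: the methylcarbamoyl member has the lower one, by 4.1 kcal/mol.

Between electronic energy and free energy the two barriers move by +14.1 kcal/mol (the cyclopropyl member) and +14.6 kcal/mol (the methylcarbamoyl member); the gap, the methylcarbamoyl member's barrier less the cyclopropyl member's, goes from -4.6 kcal/mol to -4.1 kcal/mol: a move of 0.5 kcal/mol.

Among 436 counted pairs that 356 reactions of the class form, the median size of a barrier's move is 14.8 kcal/mol, that of a gap's move 0.4 kcal/mol; 0.8 kcal/mol or less holds for eight of ten gaps; 297 of the pairs have a gap that is called in electronic energy: in free energy the order is kept in 245 of these, turned round in none and too close to call in 52; this pair is one of those counted.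

For a further pair of this class, the estimate of the gap in free energy is the gap in electronic energy, to within 0.8 kcal/mol in eight cases of ten; against a gap's 0.4 kcal/mol, a barrier's own median move is 14.8 kcal/mol: twice as much or more; how true the harmonic treatment is lies outside these numbers.

For this pair the gap's move is 0.5 kcal/mol: within the 0.8 kcal/mol of eight in ten; the pair's order holds: the methylcarbamoyl member has the lower barrier in electronic energy and in free energy.

How often such an estimate holds was counted on some computed cases of the class; for further cases it may hold less often.

The def2-SVP basis is too small for the bonds of oxidised sulfur. Outside that comparison, on the same geometries, the more reliable ωB97M-V/def2-TZVP gives electronic barriers of 18.8 kcal/mol for the cyclopropyl member and 14.9 kcal/mol for the methylcarbamoyl member.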